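`F/[CH:4]=[CH:3]/[CH:8]=[CH2:7].Fc1cc(F)cc([CH:2]=[O:9])c1`

One position varies in this case: the group on C2, the carbonyl carbon of the aldehyde. Five groups are tried there, in the aldehydes `O=Cc1cc(F)cc(F)c1` (3,5-difluorophenyl), `O=Cc1ncco1` (oxazol-2-yl), `O=CC1OCCO1` (1,3-dioxolan-2-yl), `N#Cc1cccc(C=O)c1` (3-cyanophenyl) and `CC(=O)OCC=O` (acetoxymethyl). The other reactant stays the same throughout: the fluorinated diene `C=C/C=C/F`. For the 3,5-difluorophenyl member the reaction is drawn as `F/[CH:4]=[CH:3]/[CH:8]=[CH2:7].Fc1cc(F)cc([CH:2]=[O:9])c1>>Fc1cc(F)cc([C@H:2]2[CH2:7][CH:8]=[CH:3][C@@H:4](F)[O:9]2)c1`.

The labels are worth reading along the chain. C7 is the methylene end of the diene and is bonded to C8; C8 is bonded to C3, and C3 to C4, which carries the fluorine. In the aldehyde, C2 is double-bonded to O9. All five members share these labels, and a given bond carries one name across the whole series.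

Two bonds form. C7-C2 joins the methylene end of the diene to the carbonyl carbon, and C4-O9 joins the fluorine-bearing carbon to the carbonyl oxygen. In the same step C2-O9 drops to a single bond, C7-C8 drops to a single bond, C3-C4 drops to a single bond, and C8-C3 rises to a double bond. At the transition state of each member the reacting atoms form a ring of six atoms. The drawn product has the fluorine on C4 and the varied group on C2, both of these carbons bonded to O9.

What differs sits directly on a reacting atom, C2. The diene, the ring size and the atoms that take up the new bonds are common to all five. The members divide by the atom bonded to C2. In the 3,5-difluorophenyl and 3-cyanophenyl members that atom is a ring carbon bearing no heteroatom, and the fluorines and the cyano group stand meta to it. In the other three members that atom carries oxygen directly. The oxazol-2-yl group is a five-membered ring joined through the carbon between its oxygen and its nitrogen. The 1,3-dioxolan-2-yl group is a saturated five-membered ring joined through the carbon between its two oxygens. The acetoxymethyl group is a methylene carbon carrying the ester oxygen.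

Three questions stand open. How high are the barriers across these groups? Does the division by the atom bonded to C2 appear in them? Which other quantity changes from member to member along with the barrier? The discussion below sets quantities side by side for these five members, and it assigns no cause.

The height of the climb comes next. Here the level is ωB97M-V/def2-TZVP//B3LYP-D3(BJ)/def2-SVP in the gas phase, energies are told in electronic energy and a barrier is measured from the separated molecules, save where something else is named. Beginning with one member from each division, the barrier in electronic energy above the separated molecules at ωB97M-V/def2-TZVP//B3LYP-D3(BJ)/def2-SVP in the gas phase for the 3,5-difluorophenyl member, 20.5 kcal/mol, is higher than that for the oxazol-2-yl member, 19.4 kcal/mol. Among the five, the lowest barrier in electronic energy above the separated molecules at ωB97M-V/def2-TZVP//B3LYP-D3(BJ)/def2-SVP in the gas phase in the series is 16.1 kcal/mol, for the 1,3-dioxolan-2-yl member. For the remaining pair, the barrier in electronic energy above the separated molecules at ωB97M-V/def2-TZVP//B3LYP-D3(BJ)/def2-SVP in the gas phase for the 3-cyanophenyl member, 20.6 kcal/mol, and that for the acetoxymethyl member, 19.8 kcal/mol, are about the same. The spread across the series comes out as a range of 4.5 kcal/mol between the lowest and the highest value of the barrier in electronic energy above the separated molecules at ωB97M-V/def2-TZVP//B3LYP-D3(BJ)/def2-SVP in the gas phase in the series.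

The saddle point itself is the next place to look, one quantity at a time. How long are the two forming bonds there? In rising order of the length of C7-C2 at the transition state: the 1,3-dioxolan-2-yl member, 2.01 Å, and the acetoxymethyl member, 2.04 Å, about the same; the 3-cyanophenyl member, 2.08 Å, and the oxazol-2-yl member, 2.08 Å, and the 3,5-difluorophenyl member, 2.09 Å, about the same. In rising order of the length of C4-O9 at the transition state: the 3,5-difluorophenyl member, 1.97 Å, and the 3-cyanophenyl member, 1.97 Å, and the oxazol-2-yl member, 1.99 Å, about the same; the acetoxymethyl member, 2.07 Å; the 1,3-dioxolan-2-yl member, 2.11 Å.

A second measure describes the same structures by their bonding in place of their distances. By bond order is meant the Wiberg bond order in the IAO basis, at B3LYP-D3(BJ)/def2-SVP. How evenly do the two new bonds change from member to member? In rising order of the synchronicity at the transition state: the 1,3-dioxolan-2-yl member, 0.71; the acetoxymethyl member, 0.77; the oxazol-2-yl member, 0.87, and the 3,5-difluorophenyl member, 0.88, and the 3-cyanophenyl member, 0.88, about the same.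

Which of the two new bonds has come further in the acetoxymethyl and 1,3-dioxolan-2-yl members? At the transition state of the acetoxymethyl member, C7-C2 is further along than C4-O9, and at the transition state of the 1,3-dioxolan-2-yl member, C7-C2 is further along than C4-O9.

How far has the pair of bonds come overall? Taking the 3,5-difluorophenyl and 3-cyanophenyl members as a pair, the two forming bonds have made 40% of their change in bond order on average at the transition state of the 3,5-difluorophenyl member, and the two forming bonds have made 40% of their change in bond order on average at the transition state of the 3-cyanophenyl member. As for the place of their saddle points on the path, the transition state of the 3,5-difluorophenyl member is central, and the transition state of the 3-cyanophenyl member is central. In the division with oxygen on the atom bonded to C2, the two forming bonds have made 39% of their change in bond order on average at the transition state of the oxazol-2-yl member, the two forming bonds have made 36% of their change in bond order on average at the transition state of the 1,3-dioxolan-2-yl member, and the two forming bonds have made 37% of their change in bond order on average at the transition state of the acetoxymethyl member. For the same three, the transition state of the oxazol-2-yl member is early, the transition state of the 1,3-dioxolan-2-yl member is early, and the transition state of the acetoxymethyl member is early.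

The remaining quantity concerns the two ends of the reaction and leaves the saddle point behind. In rising order of the reaction energy in electronic energy between the separate, relaxed molecules of the two sides at ωB97M-V/def2-TZVP//B3LYP-D3(BJ)/def2-SVP in the gas phase: the 1,3-dioxolan-2-yl member, -38.6 kcal/mol; the acetoxymethyl member, -36.6 kcal/mol, and the oxazol-2-yl member, -36.2 kcal/mol, about the same; the 3,5-difluorophenyl member, -30.1 kcal/mol, and the 3-cyanophenyl member, -30.1 kcal/mol, about the same. Does the reaction energy go along with the barrier here?

Among the five members, in every pair that differs in both, the lower barrier in electronic energy above the separated molecules at ωB97M-V/def2-TZVP//B3LYP-D3(BJ)/def2-SVP in the gas phase goes with the lower reaction energy between the separate, relaxed molecules of the two sides.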